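How high is the barrier when one aromatic ring swings past another about the single bond that joins them? Two drawings put that question: `[n:7]1(c(n[cH:2][c:6]1-[c:3]1[c:8]([O:1]CCC=C)ccc[cH:5]1)S(=O)(c1ccccc1)=O)C`, case A, and `[CH3:15][c:9]1[c:11](-[c:10]2[cH:14]c(cc[c:13]2OC(F)(F)F)CCC(=O)O)[cH:12]c2c(C(C)(C)CC(=O)N2C)c1`, case B. In each the step is the passage of two linked aromatic rings through a common plane. Both axes start from a benzene ring, and they part at the ring across the bond, an imidazole ring in case A and a second benzene ring in case B. The source of the geometries and energies is the neural network potential OrbMol v2. The reading starts at the atoms flanking each axis, for these are the atoms that meet as the rings turn through the top of the path.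

In case A the benzene ring holds a butenyl chain through oxygen, and the imidazole ring holds a phenylsulfonyl group on the carbon between its nitrogens. Around C3-C6 of case A, C8 bears an ether oxygen, C5 bears a hydrogen, N7 bears a methyl group and C2 bears a hydrogen. In the flat form of case A C8 lines up with C2, and C5 with N7. The angle between the two ring planes of case A moves from about 60° through 1° in the transition structure to about 50°. Where C8 of case A passes C2, the nearest approach is O1···H2 at 2.16 Å. The measure is gas-phase electronic energy, from the starting form. The path climbs to a saddle point 8.3 kcal/mol above the start for case A. Each barrier comes from one starting conformer only. Counted from the start, the final form of case A is 2.9 kcal/mol higher. The potential stands in for ωB97M-V with def2-TZVPD.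

The second drawing sets the same question with a different partner across the axis: the ring of C10 is a benzene ring with a propanoic acid chain, and the ring of C11 is fused to a lactam ring. Of the four atoms beside the axis of case B, C9 bears a methyl group, C12 bears a hydrogen, C13 bears an ether oxygen and C14 bears a hydrogen. In the flat form of case B C9 lines up with C14, and C12 with C13. The twist of one ring against the other of case B is about 60° in the first minimum, 3° at the saddle point and about 60° in the second minimum. At the transition state, where C9 of case B meets C14, H15···H14 is down to 1.86 Å. The turn costs a barrier of 13.7 kcal/mol for case B. The end minus the start of case B comes to 0.2 kcal/mol, and the two count as level. One way over the top was located for each molecule, and others may exist.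

Side by side, the pairings share a pattern: in each drawing a methyl group and an ether oxygen, on opposite rings, each meet an atom bearing hydrogen. The methyl group sits on a ring nitrogen in case A and on a ring carbon in case B. Case A passes over a barrier 5.4 kcal/mol lower than that of case B. The phenylsulfonyl group and the butenyl chain belong to case A alone, the fused lactam ring with its pair of methyl groups and the propanoic acid chain to case B alone. The molecules differ in more than the groups next to the axis.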